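Student: If somebody sees only the drawn structures of this rearrangement, how high a barrier and which bond lengths at the saddle point would they name, and what does the calculation give?

Let us begin with what the forecaster had in view. It had the reactant `COC(OC)/[CH:9]=[CH:7]/[O:5][CH2:2][CH:1]=[CH2:4]` and the product `COC(OC)[C@@H:9]([CH2:4][CH:1]=[CH2:2])[CH:7]=[O:5]`, the list of bonds that change, the boat shape of the ring of six reacting atoms, and the method. It had no energy, no length and no bond order from the calculation.

The drawings themselves say a good deal. The reactant carries an allyl group on O5 through the methylene carbon C2, and O5 is attached to C7 of a double bond. The other end of that double bond, C9, bears the carbon with the two methoxy groups. On the way to the product O5-C2 breaks. C9-C4 forms. C7-O5 rises to a double bond, which gives the aldehyde. C2-C1 rises to a double bond as well. C9-C7 drops to a single bond. C1-C4 drops to a single bond.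

The forecaster reasoned that six atoms passing electrons round a ring should need no intermediate. It expected a boat ring to cost more than a chair ring would. The forecaster thought that the acetal group on C9 would get in the way of the approaching C4, and that it would do nothing much to steady the allyl side. It therefore expected this group to push the barrier up somewhat and to stretch the forming bond at the saddle point. The forecaster assumed that a boat ring would hold its two partial bonds further apart than a chair would. On timing, the forecaster pictured the carbon-oxygen bond as stretched but still present, and it pictured the new carbon-carbon bond as partly made. From this it guessed a transition state lying midway between the two sides.

Now to the optimised saddle point, starting with its geometry. The new bond appears there as C9-C4 at 2.42 Å at the transition state, on its way to C9-C4 at 1.53 Å at the product end of the path. The blind forecast of 2.35 Å for C9-C4 at the transition state came out 0.07 Å too short, which counts as a hit. The bond that opens starts as O5-C2 at 1.42 Å at the reactant end of the path, and the saddle point has O5-C2 at 1.98 Å at the transition state. For this second distance, the forecast of 1.97 Å for O5-C2 came out 0.01 Å too short, which counts as a hit.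

Next comes the height of the climb, and an energy needs its convention: what follows is electronic energy at ωB97M-V/def2-TZVP on geometries from B3LYP-D3(BJ)/def2-SVP in the gas phase wherever nothing else is named, with each barrier counted from the reactant at its lowest located minimum. The calculation finds a barrier of 36.5 kcal/mol in electronic energy above the reactant at its lowest located minimum at ωB97M-V/def2-TZVP//B3LYP-D3(BJ)/def2-SVP in the gas phase. The blind forecast of 32.0 kcal/mol for the barrier in electronic energy above the reactant at its lowest located minimum at ωB97M-V/def2-TZVP//B3LYP-D3(BJ)/def2-SVP in the gas phase came out 4.5 kcal/mol too low. Across the whole step there is a -18.1 kcal/mol reaction energy in electronic energy between the separate, relaxed molecules of the two sides at ωB97M-V/def2-TZVP//B3LYP-D3(BJ)/def2-SVP in the gas phase.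

What remains is how far along the saddle point lies. One remark on the quantities: the bond orders are of Wiberg's kind, in the IAO basis and the charges are IAO charges, at B3LYP-D3(BJ)/def2-SVP. In these terms C9-C4 stands at 28% of its change in bond order at the transition state, and O5-C2 stands at 59% of its change in bond order. As a mean, the two forming and breaking bonds have made 43% of their change in bond order on average. Concerning the place of the saddle point on the path, the blind forecast that the transition state would be central holds: the transition state is central.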